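`Fc1cccc([C:8]#[CH:1])c1.C[BH:3]C`

I start with what sits on the reacting atoms. The alkyne has two ends. C8 carries the aromatic ring, which has a fluorine meta to the alkyne. C1 is the terminal carbon and carries one hydrogen. The borane has boron B3 with three groups on it: two methyl groups and the hydrogen H3.

The step as drawn is `Fc1cccc([C:8]#[CH:1])c1.C[BH:3]C>>C[B:3](C)[C:8](c1cccc(F)c1)=[CH2:1]`.

As drawn, from left to right, this step is a hydroboration of an alkyne by a free monomeric borane, boron and hydrogen adding to one side over four centres.

Now I read the changes off the drawing. Two bonds form, C8-B3 and C1-H3. One bond breaks, B3-H3. The carbon-carbon triple bond is drawn double in the product. Boron ends on the carbon with the aromatic ring, and H3 ends on the terminal carbon. That settles the connectivity, and I move on.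

Now the energies. The saddle point and the minima on both sides were optimised at B3LYP-D3(BJ)/def2-SVP. Every other level I use is a single point on those structures. So I have three questions. What barrier does each level give? What reaction energy does each level give? What shift separates each other level from the geometry's own?

The setting, unless another is named: electronic energy, B3LYP-D3(BJ)/def2-SVP, the gas phase, with a barrier measured from the separated molecules.

I begin with the barrier. The optimisation level itself gives a barrier that comes to 2.2 kcal/mol above the separated molecules, in electronic energy at B3LYP-D3(BJ)/def2-SVP in the gas phase. I take the other functionals one at a time. The first single point has a barrier that comes to 3.7 kcal/mol above the separated molecules, in electronic energy at M06-2X/6-311+G(d,p)//B3LYP-D3(BJ)/def2-SVP in the gas phase.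

I turn to the next functional, starting with its smaller basis set. Here I find a barrier that comes to 0.5 kcal/mol above the separated molecules, in electronic energy at ωB97X-D/def2-SVP//B3LYP-D3(BJ)/def2-SVP in the gas phase. The two partners also form a complex, and this single point has a barrier that comes to 5.9 kcal/mol above the complex of the two partners, in electronic energy at ωB97X-D/def2-SVP//B3LYP-D3(BJ)/def2-SVP in the gas phase. The depth of the complex is no sharp number here: in a double-zeta basis close partners borrow each other's basis functions, and that lowers both the complex and the transition state by a few kcal/mol against the separated molecules.

One basis set remains for this functional, and I write that down as a separate case. The final single point has a barrier that comes to 3.9 kcal/mol above the separated molecules, in electronic energy at ωB97X-D/def2-TZVP//B3LYP-D3(BJ)/def2-SVP in the gas phase.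

Now the reaction energy, in the same order. I compare the two separate reactants with the relaxed product. The optimisation level gives a reaction energy of -51.1 kcal/mol between the separate, relaxed molecules of the two sides, in electronic energy at B3LYP-D3(BJ)/def2-SVP in the gas phase. The first single point has a reaction energy of -48.1 kcal/mol between the separate, relaxed molecules of the two sides, in electronic energy at M06-2X/6-311+G(d,p)//B3LYP-D3(BJ)/def2-SVP in the gas phase. Next comes a reaction energy of -53.3 kcal/mol between the separate, relaxed molecules of the two sides, in electronic energy at ωB97X-D/def2-SVP//B3LYP-D3(BJ)/def2-SVP in the gas phase. The final single point has a reaction energy of -49.4 kcal/mol between the separate, relaxed molecules of the two sides, in electronic energy at ωB97X-D/def2-TZVP//B3LYP-D3(BJ)/def2-SVP in the gas phase.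

That leaves the third question, the shifts in the barrier. I keep the same order of levels. Going from B3LYP-D3(BJ)/def2-SVP to M06-2X/6-311+G(d,p)//B3LYP-D3(BJ)/def2-SVP, in electronic energy in the gas phase, raises the barrier, counted from the separated molecules, by 1.5 kcal/mol. I take the next single point: going from B3LYP-D3(BJ)/def2-SVP to ωB97X-D/def2-SVP//B3LYP-D3(BJ)/def2-SVP, in electronic energy in the gas phase, lowers the barrier, counted from the separated molecules, by 1.7 kcal/mol. And for the final one, going from B3LYP-D3(BJ)/def2-SVP to ωB97X-D/def2-TZVP//B3LYP-D3(BJ)/def2-SVP, in electronic energy in the gas phase, raises the barrier, counted from the separated molecules, by 1.7 kcal/mol.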